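`O=[N+]([O-])c1ccc([C:1]#[N+:5][CH2-:3])cc1.FC(F)[C:6]#[CH:8]>>O=[N+]([O-])c1ccc([C:1]2=[N:5][CH2:3][CH:8]=[C:6]2C(F)F)cc1`

`[CH:1]#[N+:5][CH2-:3].FC(F)[C:6]#[CH:8]>>FC(F)[C:6]1=[CH:8][CH2:3][N:5]=[CH:1]1`

The pair shown is made of two reactions of a single class: each time, from left to right as drawn, a 1,3-dipolar cycloaddition of a nitrile ylide to an alkyne.

A single group separates the two drawings: C1 carries a 4-nitrophenyl group in the 4-nitrophenyl member and a hydrogen atom in the hydrogen member. On the left-hand side of each reaction stand two separate molecules. One is the nitrile ylide, a chain of three heavy atoms in which C1 is triply bonded to N5, which carries a formal positive charge, and N5 is singly bonded to C3, a methylene carbon with a formal negative charge. The other is the alkyne, with a triple bond between C6 and C8; C6 bears a difluoromethyl group and C8 a hydrogen atom. On the right-hand side of each reaction stands one molecule with a ring of five atoms: C1, N5, C3, C8 and C6. Two bonds are new there, C1-C6 and C3-C8. No bond is gone outright: C1-N5 and C6-C8, triple on the left-hand side, are double on the right-hand side, and the formal charges on N5 and C3 are gone. The changed group stands directly on C1 on both sides, at the end of the chain on the left-hand side and on a ring atom on the right-hand side. C1 is an atom of the new bond C1-C6 and of C1-N5. The nitro group of the 4-nitrophenyl group lies further off, at the para position of the benzene ring.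

The four numbers rest on the structures optimised at B3LYP-D3(BJ)/def2-SVP; the reaction energies compared are electronic ones, for the gas phase; both reaction energies are defined alike: the difference between the separate, relaxed molecules of the two sides, with the left-hand side subtracted; lower means more negative or less positive, and a lower member is named only where the two differ by more than 1.0 kcal/mol. The 4-nitrophenyl member has a reaction energy of -90.8 kcal/mol at B3LYP/def2-SVP, the hydrogen member one of -92.3 kcal/mol: a difference of 1.5 kcal/mol, and the hydrogen member lies lower. The 4-nitrophenyl member's reaction energy at B3LYP-D3(BJ)/def2-SVP amounts to -98.1 kcal/mol, the hydrogen member's to -97.2 kcal/mol; the two differ by 0.9 kcal/mol: too close to call. The hydrogen member's reaction energy less the 4-nitrophenyl member's equals the energy of an exchange on paper, in which the hydrogen member's reaction runs forwards and the 4-nitrophenyl member's backwards. The step from B3LYP/def2-SVP to B3LYP-D3(BJ)/def2-SVP changes the reaction energy of the 4-nitrophenyl member by -7.3 kcal/mol and that of the hydrogen member by -4.9 kcal/mol; the difference was -1.5 kcal/mol and becomes +0.9 kcal/mol: a change of 2.4 kcal/mol. For this class the count runs over 330 pairs, which draw on 305 reactions: this change of level shifts a reaction energy by 7.0 kcal/mol and the difference within a pair by 0.7 kcal/mol, median sizes; in eight pairs out of ten the difference changes by at most 1.4 kcal/mol; ranking is possible at B3LYP/def2-SVP for 218 pairs: at B3LYP-D3(BJ)/def2-SVP the ranking comes out the same in 161, opposite in 1, too close to call in 56; this pair is one of the pairs counted for the class. If a pair is a new one of this class, the difference at B3LYP/def2-SVP serves as the estimate at B3LYP-D3(BJ)/def2-SVP, to within 1.4 kcal/mol eight times out of ten; the lower member stays the lower in 161 of 218 pairs that can be ranked; a difference changes by 0.7 kcal/mol in the median, a reaction energy on its own shifts by 7.0 kcal/mol: at least twice as much; whether either level is right in itself, these counts do not say. For this pair the rule is off by 2.4 kcal/mol, a miss outside the 1.4 kcal/mol that covers eight pairs in ten; at B3LYP/def2-SVP the lower reaction energy belongs to the hydrogen member; at B3LYP-D3(BJ)/def2-SVP the call is too close.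

How often such an estimate holds was counted on some computed cases of the class; for further cases it may hold less often.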